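Here is the step as drawn, and I want you to read it before you think about any energy: `CC(=O)[N-:2][N+:7](C)=[CH2:4].c1cc(C[C:1]#[CH:6])co1>>CC(=O)[N:2]1[N:7](C)[CH2:4][CH:6]=[C:1]1Cc1ccoc1`. What sits on or next to the reacting atoms? N2 carries the acetyl group and the formal negative charge. N7 carries a methyl group and the formal positive charge, and a double bond joins it to C4, a methylene end. On the other partner, C6 is the terminal carbon of the alkyne and keeps its hydrogen, while C1 carries a methylene link to a furan ring. Which bonds have to form? Two of them: C4-C6 forms and N2-C1 forms. C4-N7 drops to a single bond, and C6-C1, triple on the left, is drawn double on the right. The product as drawn holds a five-membered ring of N2, N7, C4, C6 and C1.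

The step drawn here, read from left to right, is a 1,3-dipolar cycloaddition of an azomethine imine to an alkyne.

The saddle point and the minima on both sides were optimised at B3LYP-D3(BJ)/def2-SVP, and every other level you meet here is a single point on those geometries. So what are your questions? How high is the barrier at each level, and how far apart do the values lie?

Unless the sentence names something else, read every energy as electronic energy at B3LYP-D3(BJ)/def2-SVP in the gas phase and every barrier as measured from the separated molecules. Your starting value is a 6.7 kcal/mol barrier at B3LYP-D3(BJ)/def2-SVP in the gas phase, in electronic energy, above the separated molecules. What about the other basis sets? The calculation has a 5.8 kcal/mol barrier at B3LYP-D3(BJ)/6-31G(d)//B3LYP-D3(BJ)/def2-SVP in the gas phase, in electronic energy, above the separated molecules. Next in the row stands a 10.6 kcal/mol barrier at B3LYP-D3(BJ)/def2-TZVP//B3LYP-D3(BJ)/def2-SVP in the gas phase, in electronic energy, above the separated molecules. And with the other functional name on the level? There you find a 12.8 kcal/mol barrier at ωB97X-D/def2-TZVP//B3LYP-D3(BJ)/def2-SVP in the gas phase, in electronic energy, above the separated molecules.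

Now turn to the two ends of the path. How much energy separates the product from the starting molecules? You begin with a -67.9 kcal/mol reaction energy at B3LYP-D3(BJ)/def2-SVP in the gas phase, in electronic energy, between the separate, relaxed molecules of the two sides. In the same order of levels, the next entry is a -68.0 kcal/mol reaction energy at B3LYP-D3(BJ)/6-31G(d)//B3LYP-D3(BJ)/def2-SVP in the gas phase, in electronic energy, between the separate, relaxed molecules of the two sides. Then you have a -58.5 kcal/mol reaction energy at B3LYP-D3(BJ)/def2-TZVP//B3LYP-D3(BJ)/def2-SVP in the gas phase, in electronic energy, between the separate, relaxed molecules of the two sides. The row closes with a -65.5 kcal/mol reaction energy at ωB97X-D/def2-TZVP//B3LYP-D3(BJ)/def2-SVP in the gas phase, in electronic energy, between the separate, relaxed molecules of the two sides.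

Back to the barrier, then: how far does each level stand from the geometry's own level? Set against B3LYP-D3(BJ)/def2-SVP, B3LYP-D3(BJ)/6-31G(d)//B3LYP-D3(BJ)/def2-SVP moves the barrier, counted from the separated molecules, by 0.9 kcal/mol: the two values count as about the same; both barriers are in electronic energy in the gas phase. Take the next level in the row. Set against B3LYP-D3(BJ)/def2-SVP, B3LYP-D3(BJ)/def2-TZVP//B3LYP-D3(BJ)/def2-SVP raises the barrier, counted from the separated molecules, by 3.9 kcal/mol; both barriers are in electronic energy in the gas phase. And the remaining one? Set against B3LYP-D3(BJ)/def2-SVP, ωB97X-D/def2-TZVP//B3LYP-D3(BJ)/def2-SVP raises the barrier, counted from the separated molecules, by 6.1 kcal/mol; both barriers are in electronic energy in the gas phase.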